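How does this four-membered ring come open, and how high is the climb on the way?

Let us begin with the drawing itself and go through it slowly: `COC[C@H:6]1[C:9](=O)[CH:3]=[C:7]1c1ccccc1>>COC/[CH:6]=[C:7](/c1ccccc1)[CH:3]=[C:9]=O`. Try to tick off the atoms in the drawing as we go. On the left stands a four-membered ring made of C3, C7, C6 and C9. C9 is a carbonyl carbon, with its oxygen outside the ring. On one side of it sits C6, a saturated ring carbon that carries a hydrogen and the methoxymethyl group. On the other side sits C3, which carries one hydrogen. C7 completes the ring, is joined to C3 by the ring's double bond, and carries the phenyl group.

Now look at the right-hand side. The ring is gone there: C9-C6 breaks. C9 has become the middle carbon of a ketene unit, and C9-C3 rises to a double bond. C3-C7 drops to a single bond, and C7-C6 rises to a double bond. The phenyl group stays on C7 and the methoxymethyl group stays on C6. So one bond breaks, no new connection between atoms appears, and three bonds simply change their order.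

The step drawn here, read from left to right, is an electrocyclic ring opening of a cyclobutenone to a vinylketene.

Before any numbers, consider what one would expect from these structures alone. The forecaster reasoned that stretching C9-C6 would go along with a twisting motion at the two ring carbons. The forecaster pictured that stretching and that twisting as coupled in one smooth motion, with no intermediate on the way. The forecaster argued that losing the four-membered ring would supply much of the driving force. A ketene unit should cost energy in its turn, and the forecaster expected the overall change to be small. The forecaster concluded that the transition state should sit at an intermediate point along the path. The phenyl group on C7 should conjugate with the developing system, and the forecaster thought that this would bring the barrier a little below that of the unsubstituted ring. The forecaster judged the methoxymethyl group on C6 to matter little for the height of the barrier. The forecaster guessed a single figure for that barrier.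

Now we can walk along the path. The bond to keep your eye on is C9-C6, the ring bond that must go. Two conventions apply from here on. Bond orders are Wiberg bond orders in the IAO basis. Unless something else is named, an energy here is an electronic energy at B3LYP-D3(BJ)/def2-SVP in the gas phase, and a barrier is counted from the minimum at the reactant end of the path.

Our first stop shows the distance between C9 and C6, and the energy there. 4% into the stretch of the path in which the bonds change, the electronic energy at B3LYP-D3(BJ)/def2-SVP in the gas phase stands at 12.5 kcal/mol above the minimum at the reactant end of the path; C9-C6 is 1.65 Å long (bond order 0.85). At what place in that stretch is C9-C6 in the middle of its change? C9-C6 reaches half of its change at 48% of the stretch of the path in which the bonds change. Where, then, does the transition state lie? The transition state lies at 56% of that stretch. Read the same bond again at that spot. 56% into the stretch of the path in which the bonds change, the electronic energy at B3LYP-D3(BJ)/def2-SVP in the gas phase stands at 27.5 kcal/mol above the minimum at the reactant end of the path; C9-C6 is 2.14 Å long (bond order 0.40). The point at 56% of that stretch is not the path's end: its energy stands 23.1 kcal/mol above the minimum at the product end of the path. Overall the calculation gives a 4.4 kcal/mol reaction energy in electronic energy between the minima at the two ends of the path at B3LYP-D3(BJ)/def2-SVP in the gas phase. The blind forecast that the transition state would be central holds: judged by how far the bond changes have come, the transition state is central.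

How high is the climb that you asked about? The climb comes out as a barrier of 27.5 kcal/mol in electronic energy above the minimum at the reactant end of the path at B3LYP-D3(BJ)/def2-SVP in the gas phase. Beside it stands a barrier of 29.2 kcal/mol in electronic energy above the minimum at the reactant end of the path at ωB97M-V/def2-TZVP//B3LYP-D3(BJ)/def2-SVP in the gas phase. The blind forecast of 26.0 kcal/mol for the barrier in electronic energy above the minimum at the reactant end of the path at B3LYP-D3(BJ)/def2-SVP in the gas phase lies 1.5 kcal/mol under the calculated value and counts as a hit. That leaves the course of the bonds. The blind forecast that the path would run in one stage holds: along the path the bonds change in one stage.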